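`[CH-:7]=[NH2+:2].C/C=C(/C)[CH2:5]C`

The forecaster thought at once of a carbene at C7 inserting into a saturated carbon-hydrogen bond. As drawn, partner A is `[CH-:7]=[NH2+:2]`, which bears N2 and C7, and partner B is `C/C=C(/C)[CH2:5]C`, which bears H5 and C5. Three bonds change in the drawn structures: C5-H5 breaks, C7-H5 forms and C7-C5 forms, giving the amine `C/C=C(/C)C(C)CN`.

The forecaster reasoned that the lone pair of N2 feeds the empty orbital at C7, and that this donation would make the attack on a sigma bond costly. It reasoned that H5 sits next to the double bond of partner B, and that this allylic position should offset a part of that cost. The forecaster pictured a three-centre approach in which H5 would migrate to C7 while C7 would close onto C5. Because the carbene was thought to be reluctant, the forecaster expected H5 to lie roughly midway between the two carbon atoms. The forecaster argued that the release of energy on quenching the divalent carbon should pull the saddle point back from the product side, and that the two influences would balance to a central position. For the barrier, the forecaster judged that the cost of the nitrogen donation would be only partly made up by the allylic activation.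

Now to the optimised structures. The geometry comes before any energy. On the side of the bond that is given up, the path starts with C5-H5 at 1.10 Å at the reactant end of the path, and the saddle point has C5-H5 at 1.47 Å at the transition state. For this length, the forecast of 1.38 Å for C5-H5 is 0.09 Å shorter than the calculated value and counts as a hit. The hydrogen atom is on its way to the carbene carbon, and the optimised saddle point shows C7-H5 at 1.24 Å, against C7-H5 at 1.10 Å at the product end of the path. The blind forecast of 1.30 Å for C7-H5 at the transition state is 0.06 Å longer than the calculated value and counts as a hit. The third side of the three-membered ring of C7, H5 and C5 is the carbon-carbon contact, found with C7-C5 at 2.49 Å and C7-C5 at 1.55 Å at the product end of the path. The stationary point carries a single imaginary frequency of 965i cm-1, and of the stretching of the three forming and breaking bonds in the imaginary mode, C5-H5 makes up 75%.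

How far each bond has come is a matter of bond orders; by bond order is meant the Wiberg bond order in the IAO basis, by charge the IAO charge, at B3LYP-D3(BJ)/def2-SVP. In these terms C5-H5 stands at 66% of its change in bond order at the transition state, and C7-H5 stands at 65% of its change in bond order. For the carbon-carbon bond, C7-C5 stands at 36% of its change in bond order. The bond outside the ring, to nitrogen, shows a bond order of 1.45 for C7-N2. As a summary measure, on average the three forming and breaking bonds stand at 56% of their change in bond order. Regarding the place of the saddle point along the path, the blind forecast that the transition state would be central holds: the saddle point is central.

The energies remain, and their convention must be fixed: barriers are counted from the complex of the two partners; unless something else is named they are given in electronic energy, in the gas phase, at ωB97M-V/def2-TZVP//B3LYP-D3(BJ)/def2-SVP. A decomposition is available from the separated molecules: the 2.6 kcal/mol of electronic energy to distort partner A, the 29.0 kcal/mol of electronic energy to distort partner B and the electronic interaction energy of -20.9 kcal/mol between them add up to the barrier of 10.7 kcal/mol in electronic energy above the separated molecules at B3LYP-D3(BJ)/def2-SVP in the gas phase. Between its end points the path has a reaction energy in electronic energy between the minima at the two ends of the path at ωB97M-V/def2-TZVP//B3LYP-D3(BJ)/def2-SVP in the gas phase that comes to -48.8 kcal/mol. From the complex, the calculation gives a barrier of 26.6 kcal/mol in electronic energy above the complex of the two partners at ωB97M-V/def2-TZVP//B3LYP-D3(BJ)/def2-SVP in the gas phase. On this height, the blind forecast of 27.0 kcal/mol for the barrier in electronic energy above the complex of the two partners at ωB97M-V/def2-TZVP//B3LYP-D3(BJ)/def2-SVP in the gas phase lies 0.4 kcal/mol over the calculated value and counts as a hit.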